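The 3-cyanophenyl member: `C[N+:7]([B-:1](F)(F)[CH2:6][C:3](c1cccc(C#N)c1)=[CH2:2])=[CH2:8]>>C[N:7]([B:1](F)F)[CH2:8][CH2:2][C:3](c1cccc(C#N)c1)=[CH2:6]`

The cyano member: `C[N+:7]([B-:1](F)(F)[CH2:6][C:3](C#N)=[CH2:2])=[CH2:8]>>C[N:7]([B:1](F)F)[CH2:8][CH2:2][C:3](C#N)=[CH2:6]`

Taken from left to right as drawn, each of the two reactions is a transfer of the allyl group from boron to the imine carbon within the adduct of an allylborane with an imine, over a ring of six, giving an aminoborane.

Same in both reactions: the labelled atoms and the bond changes among them. The group on C3 is the one difference.

Left-hand side, both members: a single molecule. B1 carries two fluorines and a formal minus charge, and is bonded to N7 and C6. N7 carries a methyl group and a formal plus charge, and is double-bonded to the methylene C8. C6 is a methylene joined to C3, and C3 is double-bonded to the methylene end C2.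

Right-hand side, both members: again a single molecule, now with neither formal charge. B1 has three neighbours: the two fluorines and N7. C8 is bonded to N7 and C2, and C6 is now the methylene end on C3.

New on the right: C2-C8 forms. Gone from the left: C6-B1 breaks. C3-C6 rises to a double bond, C2-C3 drops to a single bond, and N7-C8 drops to a single bond.

The changed group sits on C3 on both sides, so it stands on an atom whose bonds change, next to C2 and C6. In the 3-cyanophenyl member, a ring carbon is bonded to C3, and the cyano group of that ring stands further off, meta to this ring carbon. In the cyano member, the cyano carbon itself is bonded to C3.

For both members the reaction energy is taken between the reactant and the product, each at its lowest located minimum, right-hand side less left-hand side; reaction energies are ranked with their signs, the more negative being the lower, and not ranked at 1.0 kcal/mol or less apart; only the level changes; the reaction energies stay electronic and in the gas phase; the four numbers rest on the structures optimised at B3LYP-D3(BJ)/def2-SVP.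

At B3LYP-D3(BJ)/def2-SVP the 3-cyanophenyl member shows a reaction energy of -24.0 kcal/mol, the cyano member one of -20.4 kcal/mol: a difference of 3.6 kcal/mol, and the 3-cyanophenyl member lies lower.

For the reaction energy at ωB97M-V/def2-TZVP the calculation returns -23.8 kcal/mol for the 3-cyanophenyl member and -20.3 kcal/mol for the cyano member: a difference of 3.5 kcal/mol, and the 3-cyanophenyl member lies lower.

The cyano member's reaction energy less the 3-cyanophenyl member's equals the energy of an exchange on paper, in which the cyano member's reaction runs forwards and the 3-cyanophenyl member's backwards.

Putting ωB97M-V/def2-TZVP in place of B3LYP-D3(BJ)/def2-SVP shifts the 3-cyanophenyl member's reaction energy by +0.2 kcal/mol and the cyano member's by +0.1 kcal/mol: the difference goes from +3.6 kcal/mol to +3.5 kcal/mol, a change of 0.1 kcal/mol.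

For this class the count runs over 182 pairs, which draw on 134 reactions: a reaction energy shifts by 0.6 kcal/mol in the median, a difference by 0.6 kcal/mol (sizes only); eight in ten differences change by 1.0 kcal/mol at most; 102 pairs can be ranked at B3LYP-D3(BJ)/def2-SVP, and at ωB97M-V/def2-TZVP the ranking is unchanged in 89, reversed in none and lost, as too close, in 13; the pairs counted for the class include this pair.

On a further pair from this class, estimate the difference at ωB97M-V/def2-TZVP by the one at B3LYP-D3(BJ)/def2-SVP; eight times out of ten the two lie within 1.0 kcal/mol; the ranking is kept in 89 of 102 ranked pairs; single reaction energies are shifted no more than differences in this class: 0.6 kcal/mol against 0.6 kcal/mol in the median; the accuracy of either level is not what these counts test.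

In this pair the difference changes by 0.1 kcal/mol, within the rule's 1.0 kcal/mol; the 3-cyanophenyl member stays the lower member, at B3LYP-D3(BJ)/def2-SVP and at ωB97M-V/def2-TZVP.

How often such an estimate holds was counted on some computed cases of the class; for further cases it may hold less often.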